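The bonds to account for are those of the step `CN(C)C(=O)[C:6]([C:3](C)=[CH2:7])=[N+:8]=[N-:1]>>CN(C)C(=O)[C:6]1=[C:3](C)[CH2:7][N:1]=[N:8]1`: C7-N1 forms, and the drawing marks no bond as breaking. In the drawing, C7-C3 and C6-N8 each drop to a single bond and C3-C6 rises to a double bond. On the left, C6 bears the dimethylamide group and is joined to C3 and to N8. N8 is bonded in turn to the terminal N1, with a formal positive charge on N8 and a formal negative charge on N1. C3 carries a methyl group and is double-bonded to the methylene carbon C7. On the right, N1 is bonded to C7 as well as to N8, and both nitrogens are drawn uncharged. C7 now links C3 to N1. The product has a five-membered ring, with its methyl group and its dimethylamide group on neighbouring ring carbons.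

The step drawn here, read from left to right, is a 1,5-electrocyclisation of a vinyldiazo compound to a 3H-pyrazole.

Unless something else is named, barriers are counted from the minimum at the reactant end of the path and given in electronic energy, in the gas phase, at B3LYP-D3(BJ)/def2-SVP. Throughout, by bond order is meant the Wiberg bond order in the IAO basis. Open at this stage are the height of the barrier and the place of the transition state along the path, along with what C7 and N1 show there.

The pair of atoms to look at along the path is C7 and N1. At 3% of the stretch of the path in which the bonds change, the electronic energy at B3LYP-D3(BJ)/def2-SVP in the gas phase is 14.8 kcal/mol above the minimum at the reactant end of the path, with C7-N1 at 2.56 Å (bond order 0.12). Where does the transition state lie? 42% of the stretch of the path in which the bonds change lies before the transition state. And where do C7 and N1 stand at that point? At 42% of the stretch of the path in which the bonds change, the electronic energy at B3LYP-D3(BJ)/def2-SVP in the gas phase is 24.7 kcal/mol above the minimum at the reactant end of the path, with C7-N1 at 2.18 Å (bond order 0.44). How far has the bond change come there? Judged by how far the bond change has come at the transition state, 39% (under 40% early, over 60% late), the transition state is early; the per cent of the stretch says where it lies on the way, which is another measure. The path runs in one stage. How high is the climb to that point? The calculation gives a barrier of 24.7 kcal/mol at B3LYP-D3(BJ)/def2-SVP in the gas phase, in electronic energy, above the minimum at the reactant end of the path, with a barrier of 26.1 kcal/mol at ωB97M-V/def2-TZVP//B3LYP-D3(BJ)/def2-SVP in the gas phase, in electronic energy, above the minimum at the reactant end of the path beside it.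

By which point of the stretch has C7-N1 made half of its change? C7-N1 has made half of its change by 50% of the stretch of the path in which the bonds change. The bond to read at the next point is again C7-N1. At 97% of the stretch of the path in which the bonds change, the electronic energy at B3LYP-D3(BJ)/def2-SVP in the gas phase is 2.1 kcal/mol below the minimum at the reactant end of the path, with C7-N1 at 1.60 Å (bond order 0.96). The path goes on beyond the point at 97% of that stretch: the energy there is still 6.7 kcal/mol above the minimum at the product end of the path. The step comes out with a -8.8 kcal/mol reaction energy at B3LYP-D3(BJ)/def2-SVP in the gas phase, in electronic energy, between the minima at the two ends of the path.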